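In the ketene `O=[C:6]=[CH:9]Cl`, the central carbon C6 carries the doubly bonded oxygen, and the terminal carbon C9 carries a chlorine and a hydrogen. In the aldehyde `[O:8]=[CH:5]CC1OCCO1`, the carbonyl carbon C5 is double-bonded to O8 and carries a hydrogen and a methylene group. That methylene group links to a five-membered ring holding two oxygen atoms. Two bonds form: C9-C5 and C6-O8. C9-C6 drops to a single bond, and C5-O8 drops to a single bond as well. The product `O=C1O[C@@H](CC2OCCO2)[C@@H]1Cl` is a four-membered cyclic ester that keeps the chlorine and the side chain. The progress of these four changes is followed below through their bond orders: bond orders are Wiberg bond orders in the IAO basis.

From the structures alone, one would expect the carbonyl oxygen O8 to attack the central carbon C6 before C9-C5 closes. The forecaster reasoned that the chlorine on C9 should make C6 still more electrophilic. It reasoned that neutral partners should pay for a charge separation left unsolvated, and that this cost should stay in the barrier. The forecaster concluded that the transition state should be central, because the first bond would be advanced while the second would only be starting. It also expected a path in two stages through a single transition state, and that the carbon-carbon bond would close in the second stage.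

The path itself comes next, and its energies need a common convention: unless something else is named, an energy here is an electronic energy at B3LYP-D3(BJ)/def2-SVP in the gas phase, and a barrier is counted from the complex of the two partners. Where does the transition state lie? The transition state lies at 32% of the stretch of the path in which the bonds change. The energy and the two forming bonds are the things to look at there. 32% into the stretch of the path in which the bonds change, the electronic energy at B3LYP-D3(BJ)/def2-SVP in the gas phase stands at 19.4 kcal/mol above the complex of the two partners; C9-C5 is 2.39 Å long (bond order 0.27), C6-O8 is 1.73 Å long (0.48). The climb to this saddle point is a 19.4 kcal/mol barrier in electronic energy above the complex of the two partners at B3LYP-D3(BJ)/def2-SVP in the gas phase. Beside it, the calculation gives a 21.9 kcal/mol barrier in electronic energy above the complex of the two partners at ωB97M-V/def2-TZVP//B3LYP-D3(BJ)/def2-SVP in the gas phase. The blind forecast of 24.0 kcal/mol for the barrier in electronic energy above the complex of the two partners at B3LYP-D3(BJ)/def2-SVP in the gas phase was 4.6 kcal/mol too high. On the place of the saddle point, the blind forecast that the transition state would be central does not hold: judged by how far the bond changes have come, the transition state is early.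

Do the two bonds change together or one after the other? Each forming bond has its own midpoint on the path. C6-O8 is half changed at 34% of the stretch of the path in which the bonds change, and C9-C5 is half changed at 44% of that stretch. The blind forecast that C6-O8 would change before C9-C5 along the path has the numbers leaning its way: they put C6-O8 ahead, though not by enough on every measure for a firm call.

The product end of the stretch is the last place to visit, with the same two bonds and the energy in view. 97% into the stretch of the path in which the bonds change, the electronic energy at B3LYP-D3(BJ)/def2-SVP in the gas phase stands at 14.0 kcal/mol below the complex of the two partners; C9-C5 is 1.63 Å long (bond order 0.92), C6-O8 is 1.38 Å long (0.98). The shape of the whole path remains as the final question. The blind forecast that the path would run in two stages does not hold: the path has a single stage.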